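The bonds to be made and broken stand in `CC(C)(c1cc(F)cc(F)c1)[CH:4]=[O+:7][BH3-:8]>>CC(C)(c1cc(F)cc(F)c1)[CH2:4][O:7][BH2:8]`: H8-C4 forms and B8-H8 breaks, as the hydrogen H8 passes from boron B8 to carbon C4. The reactant is a neutral molecule with two formal charges, a positive one on O7 and a negative one on B8. It is an aldehyde whose carbonyl oxygen O7 is bound to a borane unit, and B8 bears H8 and two further hydrogens besides O7. C4 is the formyl carbon: it bears one hydrogen, is double-bonded to O7 and is joined to a quaternary carbon. That neighbouring carbon carries two methyl groups and a phenyl ring with a fluorine atom on each of its two meta positions. The product is a neutral alkoxyborane: C4 now bears the former H8 beside its original hydrogen, C4-O7 drops to a single bond, O7 and B8 carry no formal charge, and B8 bears two hydrogens. This reaction's class has a card (a summary in numbers, counted over reactions of one class), which rests on 31 reactions of our own computing; each is, as drawn, a hydride shift from boron to carbon in the Lewis adduct of a borane and a carbonyl compound; all of them start from the adduct of an aldehyde whose formyl group stands on an aromatic ring, a propanal or 2-methylpropanal with an aromatic ring at position 2, or a ketone with an aromatic ring and a saturated carbon on its carbonyl carbon, and borane or dimethylborane, and have their barrier counted from that adduct, not from the free reactants; in all they have 13 to 18 non-hydrogen atoms. Measured from the minimum at the reactant end of the path, every barrier here is an electronic energy at ωB97M-V/def2-TZVP//B3LYP-D3(BJ)/def2-SVP in the gas phase. Half of the card's barriers lie under 13.2 kcal/mol, half over it; the middle eight tenths reach from 10.1 kcal/mol to 13.5 kcal/mol. How far the median of the others carries as an estimate, the members show: left out in turn and given it, they are missed by 1.3 kcal/mol on the mean; for 71% of them it lies within two kcal/mol. Made without this reaction, the estimate is 13.1 kcal/mol. For this reaction the calculation gives a barrier of 13.4 kcal/mol. Among the card's barriers this one lies at the upper edge of the span that holds eight of ten, within 0.1 kcal/mol of that end. The estimate came out 0.3 kcal/mol too low, a miss smaller than the card's mean error of 1.3 kcal/mol. At the saddle point, in eight of ten of the card's reactions H8-C4 measures between 1.93 Å and 2.16 Å; the card's estimate is 2.06 Å, the calculated length 2.12 Å; in eight of ten of the card's reactions B8-H8 measures between 1.24 Å and 1.26 Å; the card's estimate is 1.24 Å, the calculated length 1.24 Å.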